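What does a cyano group on the ring change when the aryl ring moves from oxygen to sulfur?

Start with what stays the same. Both reactions run on one core, here in the cyano member, `CS[C:2](=[S:4])[O:7][c:8]1ccc(C#N)cc1>>CS[C:2]([S:4][c:8]1ccc(C#N)cc1)=[O:7]`, and here in the hydrogen member, `CS[C:2](=[S:4])[O:7][c:8]1ccccc1>>CS[C:2]([S:4][c:8]1ccccc1)=[O:7]`. In each reactant C2 carries a methylsulfanyl group, a double bond to S4 and a single bond to O7, and O7 is bonded to the ring carbon C8. Read across the arrow and the ring has moved from oxygen to sulfur: C8-S4 forms, C8-O7 breaks, O7-C2 rises to a double bond and C2-S4 drops to a single bond. The atoms C2, S4, O7 and C8 make up the reacting centre in both.

Now the one change. On the ring carbon opposite C8, the hydrogen member has a hydrogen and the cyano member has a cyano group. That ring carbon gains and loses no bond, and it is no neighbour of an atom that does: the group stands away from the reacting centre, across the ring from C8.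

That leaves three questions open. Does a group in that position reach the barrier at all, and in which direction? How long are the two bonds at C8 in each transition state? Which atoms of the reacting centre carry a different charge?

To fix the terms for the energies, the setting, unless another is named: electronic energy, ωB97M-V/def2-TZVP//B3LYP-D3(BJ)/def2-SVP, the gas phase, with a barrier measured from the reactant at its lowest located minimum. In the calculation, going from the hydrogen member to the cyano member lowers the barrier in electronic energy above the reactant at its lowest located minimum at ωB97M-V/def2-TZVP//B3LYP-D3(BJ)/def2-SVP in the gas phase by 2.8 kcal/mol, from 41.9 kcal/mol to 39.1 kcal/mol. For comparison, the barrier in electronic energy above the reactant at its lowest located minimum at B3LYP-D3(BJ)/def2-SVP in the gas phase for the hydrogen member, 40.4 kcal/mol, is higher than that for the cyano member, 38.1 kcal/mol.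

Next come the two transition states, side by side. The group sits on the ring, and the ring is held at C8. Take the bond that has to go: how long is C8-O7 at each saddle point? C8-O7 at the transition state of the hydrogen member, 1.88 Å, is longer than that bond at the transition state of the cyano member, 1.83 Å. Now the new bond, reaching out from the same carbon: how long is C8-S4? C8-S4 at the transition state of the hydrogen member, 2.32 Å, is longer than that bond at the transition state of the cyano member, 2.27 Å. Along the path, the transition state is central in both members. As for where the step ends, the reaction energy in electronic energy between the reactant and the product, each at its lowest located minimum at ωB97M-V/def2-TZVP//B3LYP-D3(BJ)/def2-SVP in the gas phase for the hydrogen member, -14.7 kcal/mol, and that for the cyano member, -14.6 kcal/mol, are about the same.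

Charges are the remaining question. By bond order is meant the Wiberg bond order in the IAO basis, by charge the IAO charge, at B3LYP-D3(BJ)/def2-SVP. Look at the two atoms of the breaking bond: the two members are about the same in the charge on C8 and the charge on O7, all at the transition state. The sulfur that receives the ring is the atom left to read. The charge on S4 at the transition state of the hydrogen member, -0.05 e, is more negative than that at the transition state of the cyano member, -0.01 e.

Does the charge on S4 go along with the barrier here?

In this pair the lower barrier in electronic energy above the reactant at its lowest located minimum at ωB97M-V/def2-TZVP//B3LYP-D3(BJ)/def2-SVP in the gas phase goes with the less negative charge on S4 at the transition state.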